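Start with what sits on the reacting atoms in `[CH2:6]=[NH+:3][CH2-:5].COC(OC)[CH:1]=[CH2:7]>>COC(OC)[C@@H:1]1[CH2:5][NH:3][CH2:6][CH2:7]1`: C1 carries a dimethoxymethyl group and one hydrogen, and its double-bond partner C7 carries two hydrogens. As drawn, from left to right, this step is a 1,3-dipolar cycloaddition of an azomethine ylide to an alkene. The azomethine ylide `[CH2:6]=[NH+:3][CH2-:5]` is a chain of three atoms, C6, N3 and C5. N3 stands in the middle, bears one hydrogen and the formal plus charge, and is double-bonded to C6. C5, on the other side of N3, is singly bonded to it and bears the formal minus charge. C5 and C6 each carry two hydrogens. The alkene `COC(OC)[CH:1]=[CH2:7]` is a terminal one, with two methoxy groups on the carbon attached to C1. The product side is one molecule, `COC(OC)[C@@H:1]1[CH2:5][NH:3][CH2:6][CH2:7]1`, a saturated ring of five atoms: C1, C5, N3, C6 and C7. Two bonds form, C6-C7 and C5-C1. C6-N3 drops to a single bond, and C7-C1 drops to a single bond as well. The drawing shows no bond breaking outright. Neither N3 nor C5 has a formal charge in the product. C1 is a stereocentre there, drawn as one configuration.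

The geometries come from B3LYP-D3(BJ)/def2-SVP and stay the same at both levels; each reaction energy is taken between the separate, relaxed molecules of the two sides; the energies are electronic, in the gas phase. This step's reaction energy reads -69.9 kcal/mol at B3LYP-D3(BJ)/def2-SVP and -76.1 kcal/mol at ωB97M-V/def2-TZVP; the shift is -6.2 kcal/mol. Among the 449 steps counted for this class, the shift has its median at -6.9 kcal/mol; -8.5 kcal/mol to -5.0 kcal/mol holds eight of ten; among those counted, this step lies inside that span. For a further step in this class, take 6.9 kcal/mol off its reaction energy at B3LYP-D3(BJ)/def2-SVP to estimate the one at ωB97M-V/def2-TZVP; the margin is 1.9 kcal/mol (how far the span above reaches from its median); that margin is on the change of level alone. Worked on this step, -69.9 kcal/mol less 6.9 kcal/mol makes -76.8 kcal/mol; at ωB97M-V/def2-TZVP the calculation gives -76.1 kcal/mol; 0.7 kcal/mol apart, inside the margin.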